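The forecaster saw two drawn molecules, the drawn product, the list of bonds that change and the question put to it; it saw no geometry, no energy and no bond order. In the naming used throughout, partner A is `[CH2:6]=[CH:9][C:8](=[CH2:7])OC(C)=O`, which bears C6, C7, C8 and C9, and partner B is `N#C/[CH:5]=[CH:2]/Cl`, which bears C2 and C5. As drawn, partner A carries an acetoxy group on C8, and partner B carries a cyano group on C5 and a chlorine on C2. C6-C5 and C7-C2 are the two new bonds, so a ring of six carbon atoms closes in the product `CC(=O)OC1=CC[C@H](C#N)[C@@H](Cl)C1`.

From these structures the forecaster reasoned that the ester oxygen on C8 should enrich the neighbouring end C7. It judged C2 to be the more electrophilic carbon of partner B, since C2 stands beta to the cyano group. The forecaster concluded that C7-C2 should be the shorter contact at the saddle point, and that C6-C5 should be the longer one. On the energy, the forecaster thought the two partners a reasonably matched pair. It reasoned that the chlorine on C2 would get in the way of the bond forming there and would take away some of the electron deficiency of the alkene, so it expected the climb to be raised somewhat. The forecaster pictured both new bonds still well beyond their final lengths, and it expected partner A to be only slightly distorted. It therefore expected an early transition state.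

The geometry comes first. The reacting atoms form a ring of six atoms at the endo saddle point, and the path runs in one stage. The optimised structure has C7-C2 at 2.15 Å at the transition state. The forecast of 2.15 Å for C7-C2 is exactly the calculated value and counts as a hit. The other contact appears as C6-C5 at 2.34 Å. For this second distance, the forecast of 2.45 Å for C6-C5 is 0.11 Å longer than the calculated value and counts as a hit. At the far end the same two contacts stand as C6-C5 at 1.56 Å at the product end of the path and C7-C2 at 1.53 Å.

Now the height of the saddle point, with a convention stated once: what follows is electronic energy at ωB97M-V/def2-TZVP on geometries from B3LYP-D3(BJ)/def2-SVP in the gas phase wherever nothing else is named, with each barrier counted from the separated molecules. The geometry's own method permits a decomposition, in which the 20.9 kcal/mol of electronic energy to distort partner A, the 11.8 kcal/mol of electronic energy to distort partner B and the electronic interaction energy of -21.0 kcal/mol between them add up to the barrier of 11.7 kcal/mol in electronic energy above the separated molecules at B3LYP-D3(BJ)/def2-SVP in the gas phase. The methods applied to these geometries give a spread of values: on the geometries optimised at B3LYP-D3(BJ)/def2-SVP, the saddle point's and those of the minima on both sides, the barrier in electronic energy above the separated molecules in the gas phase comes to 11.7 kcal/mol at B3LYP-D3(BJ)/def2-SVP, 22.1 kcal/mol at B3LYP/6-31G(d), 10.8 kcal/mol at B3LYP-D3(BJ)/6-31G(d), 10.1 kcal/mol at PBE0-D3(BJ)/def2-SVP and 17.8 kcal/mol at ωB97M-V/def2-TZVP. Regarding the last of these values, the blind forecast of 20.5 kcal/mol for the barrier in electronic energy above the separated molecules at ωB97M-V/def2-TZVP//B3LYP-D3(BJ)/def2-SVP in the gas phase lies 2.7 kcal/mol over the calculated value.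

What remains is the position of the saddle point between the two sides. For this question the bond orders are of Wiberg's kind, in the IAO basis and the charges are IAO charges, at B3LYP-D3(BJ)/def2-SVP. In the calculation C6-C5 stands at 32% of its change in bond order at the transition state, and C7-C2 stands at 41% of its change in bond order. The calculation also finds that on average the two forming bonds stand at 36% of their change in bond order. The blind forecast that the transition state would be early holds: the transition state is early.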